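`CC(=O)c1ccc[c:8]([O:5]/[C:1](C)=[N:6]/C)c1`

A methyl group sits on C1, a second methyl group sits on N6, and an acetyl group sits on the benzene ring meta to C8 in the step `CC(=O)c1ccc[c:8]([O:5]/[C:1](C)=[N:6]/C)c1>>CC(=O)c1ccc[c:8]([N:6](C)[C:1](C)=[O:5])c1`. The step drawn here, read from left to right, is a Chapman rearrangement. Both ring carbons next to C8 bear hydrogen. The reactant is an aryl imidate: C8 of the benzene ring carries O5, O5 is joined by a single bond to C1, and C1 is joined by a double bond to N6. The product is an amide, with C1 as its carbonyl carbon. The new bond C8-N6 forms, and C8-O5 breaks. O5-C1 rises to a double bond, and C1-N6 drops to a single bond. N6 has two neighbours in the reactant, C1 and its methyl carbon, and three in the product, with C8 as the third. O5 has two neighbours in the reactant, C8 and C1, and one in the product, C1. Barriers are told in electronic energy, at B3LYP-D3(BJ)/def2-SVP; barriers are heights above the reactant at its lowest located minimum; the geometries are those optimised in the gas phase, and a solvent model enters by single-point energies on them. From the gas phase to a conductor-like polarizable continuum model of toluene this step's barrier goes from 40.7 kcal/mol to 38.6 kcal/mol: the change of medium shifts the barrier by -2.1 kcal/mol. In the class as counted, 151 steps, the barrier shifts by a median of -1.1 kcal/mol, in eight of ten steps by -1.9 kcal/mol to -0.6 kcal/mol; this step, itself counted, lies below that span. If a further step of this class is in question, the barrier in the conductor-like model of toluene is estimated as the one in the gas phase less 1.1 kcal/mol, the margin being 0.8 kcal/mol (so far does the span reach from its median); what the margin covers is the shift's spread among the counted steps, not a model's error; more than half of the median shift is margin here (0.8 kcal/mol of 1.1 kcal/mol): the direction carries to a further step, the size much less so. Carried out on this step, the rule gives 40.7 kcal/mol less 1.1 kcal/mol, that is 39.6 kcal/mol, while the conductor-like model of toluene gives 38.6 kcal/mol, so that 1.0 kcal/mol lies between the two, outside the margin; the barrier in the gas phase, left as it is, lies 2.1 kcal/mol from the value computed in the conductor-like model of toluene.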